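Two carbons of `O=C([C@@H]1C[C@H:1]2[N:7]=[CH:3][C@@H:6]1[N:9]=[N:2]2)C(F)(F)F` carry the bonds that are to break. C1 bears one hydrogen and is bonded to N2, to N7 and to a ring methylene group. C6 bears one hydrogen and is bonded to N9, to C3 and to the ring carbon that holds the trifluoroacetyl group, so the carbonyl carbon of that group stands two bonds from C6. The methylene group and the carbon with the trifluoroacetyl group are bonded to each other. Three bridges of two atoms each therefore join C1 to C6: N2 and N9, linked by a double bond; N7 and C3, linked by a double bond; and that saturated pair of carbons. C3 bears one hydrogen, and N2, N7 and N9 bear none. None of the atoms labelled in the reaction bears the trifluoroacetyl group.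

The reaction as drawn, with labels on the reacting atoms, is `O=C([C@@H]1C[C@@H:1]2[N:2]=[N:9][C@H:6]1[CH:3]=[N:7]2)C(F)(F)F>>O=C([C@@H]1C[CH:1]=[N:7][CH:3]=[CH:6]1)C(F)(F)F.[N:9]#[N:2]`. As drawn, from left to right, this step is a retro-Diels-Alder loss of dinitrogen from the bicyclic adduct of an azine and an alkene. The products are `O=C([C@H]1[CH:6]=[CH:3][N:7]=[CH:1]C1)C(F)(F)F` and `[N:9]#[N:2]`. The ring product has six ring atoms, one of them nitrogen. C6-N9 and N2-C1 break, and N9-N2 rises to a triple bond in dinitrogen. In the ring, C6-C3 rises to a double bond, C1-N7 rises to a double bond, and N7-C3 drops to a single bond. The trifluoroacetyl group and the methylene group keep their places on the ring. What the structures leave open is the energy of this change and the position of its transition state.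

By bond order is meant the Wiberg bond order in the IAO basis, by charge the IAO charge. The setting, unless another is named: electronic energy, B3LYP-D3(BJ)/def2-SVP, the gas phase; a barrier is measured from the minimum at the reactant end of the path. Along the path, C6 with N9 and N2 with C1 are the pairs to watch. Once 4% of the stretch of the path in which the bonds change lies behind, the electronic energy at B3LYP-D3(BJ)/def2-SVP in the gas phase has come to 2.1 kcal/mol above the minimum at the reactant end of the path; C6-N9 measures 1.62 Å (bond order 0.84), N2-C1 measures 1.57 Å (0.86). The path has a single stage. Where does the transition state lie? 27% of the stretch of the path in which the bonds change lies before the transition state. Judged by how far the bond changes have come at the transition state, 38% on average (under 40% early, over 60% late), the transition state is early; the per cent of the stretch says where it lies on the way, which is another measure. How high does it stand? The calculation finds a barrier of 7.4 kcal/mol above the minimum at the reactant end of the path, in electronic energy at B3LYP-D3(BJ)/def2-SVP in the gas phase. Beside that stands a barrier of 10.8 kcal/mol above the minimum at the reactant end of the path, in electronic energy at ωB97M-V/def2-TZVP//B3LYP-D3(BJ)/def2-SVP in the gas phase.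

The same four atoms, C6, N9, N2 and C1, are the ones to look at next. Once 99% of the stretch of the path in which the bonds change lies behind, the electronic energy at B3LYP-D3(BJ)/def2-SVP in the gas phase has come to 22.7 kcal/mol below the minimum at the reactant end of the path; C6-N9 measures 2.54 Å (bond order 0.05), N2-C1 measures 2.48 Å (0.05). The point at 99% of that stretch is not the path's end: its energy stands 12.2 kcal/mol above the minimum at the product end of the path. The step has a reaction energy between the minima at the two ends of the path, in electronic energy at B3LYP-D3(BJ)/def2-SVP in the gas phase that comes to -34.9 kcal/mol.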